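`CC(=O)c1ccc([CH2:9][CH2:5][O:8][CH:2]=[O:4])cc1`

The ring of atoms in which the bonds change has six members, H9, C9, C5, O8, C2 and O4, and the step as drawn is `CC(=O)c1ccc([CH2:9][CH2:5][O:8][CH:2]=[O:4])cc1>>CC(=O)c1ccc([CH:9]=[CH2:5])cc1.[O:8]=[CH:2][OH:4]`.

As drawn, from left to right, this step is an ester pyrolysis (syn elimination of an acid from a carboxylic or carbonic ester).

Left side, one molecule: a formate ester whose alcohol part is a two-carbon chain, with C5 on the ester oxygen O8 and C9 on a benzene ring. That benzene ring has an acetyl group para to the chain. In the ester, O4 is the carbonyl oxygen and O8 links C2 to C5. Right side, two molecules: para-acetylstyrene, whose vinyl group is C9 and C5, and formic acid, built from C2, O8, O4 and H9.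

New on the product side: H9-O4, the one bond that forms. Gone: H9-C9 and C5-O8, the two bonds that break. The other three ring bonds stay in place but are drawn differently: C9-C5 rises to a double bond, O8-C2 rises to a double bond, and C2-O4 drops to a single bond.

At the reacting atoms: C9 is benzylic, with the aryl ring on it, and H9 is one of its two hydrogens. C5 is a methylene carbon on the left and the methylene end of the vinyl group on the right. C2 carries the formyl hydrogen, and no alkyl or aryl group stands there.

For both reaction energies the reactant side's energy is taken off the product side's: a difference between the separate, relaxed molecules of the two sides; energies, geometries and harmonic frequencies alike come from B3LYP-D3(BJ)/def2-SVP, gas phase; throughout this class one molecule becomes two; 298.15 K, every species an ideal gas at 1 atm.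

In electronic energy the reaction energy is 17.4 kcal/mol, in free energy 2.8 kcal/mol: this step's correction comes to -14.6 kcal/mol.

-12.0 kcal/mol is the entropy term by itself: splitting one molecule into two trades vibration for translation and rotation; the remaining -2.6 kcal/mol of the correction comes from zero-point energy and thermal enthalpy.

Class aside, over 8,144 computed steps in which one molecule becomes two, none larger than 24 non-hydrogen atoms, -15.1 kcal/mol is the median correction, and from -17.1 kcal/mol to -13.3 kcal/mol lie four in five; where no class is known, take 15.1 kcal/mol off the electronic reaction energy and keep a margin of 2.0 kcal/mol. The margin is too narrow for some kinds of splitting, though, which take off about 18 kcal/mol.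

In this one class 226 steps are counted: median correction -14.9 kcal/mol, four fifths of them between -15.9 kcal/mol and -14.0 kcal/mol; the step told here stands inside that range.

On a further step of the class the estimate of the reaction energy in free energy is its electronic reaction energy less 14.9 kcal/mol, give or take 1.0 kcal/mol, as far as that range reaches from the median; it is the correction's spread that the margin measures: how accurate the reaction energy is at this level is another matter.

On this step the coarser rule gives 2.3 kcal/mol against 2.8 kcal/mol computed: 0.5 kcal/mol apart, inside the coarser rule's margin of 2.0 kcal/mol.

The class's rule on this step: 17.4 kcal/mol less 14.9 kcal/mol gives 2.5 kcal/mol, 0.3 kcal/mol from the computed 2.8 kcal/mol, inside the class's margin of 1.0 kcal/mol; the nearer estimate is the class's.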